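The question: how high is the barrier of the step below, and what does each level of theory give on the same optimised structures?

The step is `C[B:2](C)[C:6](C)(C)[C:3](CC#N)=[O:5]>>C[B:2](C)[O:5][C:3](CC#N)=[C:6](C)C`. On the left, B2 carries two methyl groups and is bonded to C6. C6 carries two methyl groups of its own and is bonded to the carbonyl carbon C3. C3 holds O5 by a double bond and also bears a methylene group, which carries the cyano group. On the right, B2 still carries its two methyl groups but is bonded to O5, and C6 keeps its two methyl groups. Reading the two sides against each other, the B2-O5 bond forms and the B2-C6 bond breaks in the same step. C6-C3 rises to a double bond, and C3-O5 drops to a single bond. As drawn, from left to right, this step is a 1,3-shift of boron from carbon to oxygen in an alpha-boryl ketone.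

The saddle point and the minima on both sides were optimised at B3LYP-D3(BJ)/def2-SVP in the gas phase, and every other level is a single point on those structures. Three questions are open. How high is the barrier at the level of the optimisation? What does each of the other levels give? How far does each of those numbers lie from the first?

Energies are given in electronic energy at B3LYP-D3(BJ)/def2-SVP in the gas phase and a barrier is counted from the reactant at its lowest located minimum, unless something else is named. For boron to pass from C6 to O5, the calculation finds a barrier that comes to 14.8 kcal/mol in electronic energy above the reactant at its lowest located minimum at B3LYP-D3(BJ)/def2-SVP in the gas phase. The first single point on those structures yields a barrier that comes to 12.8 kcal/mol in electronic energy above the reactant at its lowest located minimum at B3LYP/6-31G(d)//B3LYP-D3(BJ)/def2-SVP in the gas phase. Exchanging the basis set in the next single point brings a barrier that comes to 12.4 kcal/mol in electronic energy above the reactant at its lowest located minimum at B3LYP/def2-SVP//B3LYP-D3(BJ)/def2-SVP in the gas phase. The remaining single point, with the dispersion term included and a third basis set, yields a barrier that comes to 16.3 kcal/mol in electronic energy above the reactant at its lowest located minimum at B3LYP-D3(BJ)/def2-TZVP//B3LYP-D3(BJ)/def2-SVP in the gas phase.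

The two minima also give the energy of the whole step. The computed value on the optimised structures is a reaction energy of -21.8 kcal/mol in electronic energy between the reactant and the product, each at its lowest located minimum at B3LYP-D3(BJ)/def2-SVP in the gas phase. The first single points supply a reaction energy of -24.7 kcal/mol in electronic energy between the reactant and the product, each at its lowest located minimum at B3LYP/6-31G(d)//B3LYP-D3(BJ)/def2-SVP in the gas phase. The next one supplies a reaction energy of -25.4 kcal/mol in electronic energy between the reactant and the product, each at its lowest located minimum at B3LYP/def2-SVP//B3LYP-D3(BJ)/def2-SVP in the gas phase. The remaining one supplies a reaction energy of -21.7 kcal/mol in electronic energy between the reactant and the product, each at its lowest located minimum at B3LYP-D3(BJ)/def2-TZVP//B3LYP-D3(BJ)/def2-SVP in the gas phase.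

Now the barrier again, level against level, in the same order. With B3LYP-D3(BJ)/def2-SVP as the reference, B3LYP/6-31G(d)//B3LYP-D3(BJ)/def2-SVP gives a barrier, counted from the reactant at its lowest located minimum, that is 2.0 kcal/mol lower, in electronic energy in the gas phase. For the dispersion term taken on its own, at B3LYP-D3(BJ)/def2-SVP, in electronic energy, the D3(BJ) dispersion term raises the barrier, counted from the reactant at its lowest located minimum, by 2.4 kcal/mol. Finally, for the third basis set, with B3LYP-D3(BJ)/def2-SVP as the reference, B3LYP-D3(BJ)/def2-TZVP//B3LYP-D3(BJ)/def2-SVP gives a barrier, counted from the reactant at its lowest located minimum, that is 1.5 kcal/mol higher, in electronic energy in the gas phase.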